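`N#C[C:4]1(C#N)[CH2:5][N:2]1c1ccc(-c2ncco2)cc1`

Notes on this aziridine, for when I pick it up again. Start from the drawing. The molecule holds a three-membered ring. Its atoms are N2, C4 and C5. C4 carries two cyano groups and no hydrogen. C5 is a plain methylene, with two hydrogens and no other substituent. N2 carries a phenyl ring, and at the para position of that phenyl ring sits an oxazole ring, joined through the carbon between its nitrogen and its oxygen. So one ring carbon holds both cyano groups and the other holds neither, and the aryl group on N2 stands next to both of them.

The step as drawn is `N#C[C:4]1(C#N)[CH2:5][N:2]1c1ccc(-c2ncco2)cc1>>N#C[C-:4](C#N)[N+:2](c1ccc(-c2ncco2)cc1)=[CH2:5]`. The step drawn here, read from left to right, is a ring opening of an aziridine to an azomethine ylide.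

Reading the two sides against each other, C4-C5 breaks and N2-C5 rises to a double bond. The three-membered ring of the left side is gone on the right. N2 ends with a formal positive charge and C4 with a formal negative charge, so the molecule as a whole stays neutral. C4 still holds both cyano groups, and N2 still holds the aryl group. The phenyl and oxazole rings are drawn alike on both sides. Two things are open: how high the transition state stands and where on the path it lies.

For what comes, energies are given in electronic energy at B3LYP-D3(BJ)/def2-SVP in the gas phase, unless something else is named, and a barrier is counted from the minimum at the reactant end of the path. For the bonds, the bond orders are of Wiberg's kind, in the IAO basis and the charges are IAO charges. The path runs in one stage.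

How long is C4-C5 partway up, and how much bond order is left in it? At 51% of the stretch of the path in which the bonds change the electronic energy at B3LYP-D3(BJ)/def2-SVP in the gas phase is 23.3 kcal/mol above the minimum at the reactant end of the path, with C4-C5 at 1.93 Å (bond order 0.62).

Where does the transition state lie? The transition state comes at 64% of the stretch of the path in which the bonds change, and judged by how far the bond changes have come, the transition state is central.

How high does it stand? The calculation puts the climb at a barrier in electronic energy above the minimum at the reactant end of the path at B3LYP-D3(BJ)/def2-SVP in the gas phase that comes to 24.3 kcal/mol. Right beside it stands a barrier in electronic energy above the minimum at the reactant end of the path at ωB97M-V/def2-TZVP//B3LYP-D3(BJ)/def2-SVP in the gas phase that comes to 32.5 kcal/mol.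

What is left of C4-C5 on the other side of the transition state? At 76% of the stretch of the path in which the bonds change the electronic energy at B3LYP-D3(BJ)/def2-SVP in the gas phase is 23.5 kcal/mol above the minimum at the reactant end of the path, with C4-C5 at 2.08 Å (bond order 0.41). At 76% of that stretch the path is not yet at its end: the energy there lies 24.5 kcal/mol above the minimum at the product end of the path. Across the whole step the calculation finds a -1.0 kcal/mol reaction energy in electronic energy between the minima at the two ends of the path at B3LYP-D3(BJ)/def2-SVP in the gas phase. With the geometries unchanged, a better level, ωB97M-V/def2-TZVP, gives this step a reaction energy of +7.2 kcal/mol. In electronic energy the step is therefore uphill, not downhill.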